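What happens, bond by bond, when this diazo compound meets this nitrile, and how high is the barrier?

Take the step as drawn, `CN(C)C(=O)[CH:7]=[N+:8]=[N-:1].COC[C:6]#[N:5]>>COC[C:6]1=[N:5][N:1]=[N:8][C@@H:7]1C(=O)N(C)C`, and read off what sits on the atoms that react: C7 bears one hydrogen and a dimethylamide group, and C6 bears a methoxymethyl group. The step drawn here, read from left to right, is a 1,3-dipolar cycloaddition of a diazo compound to a nitrile.

Let us go through the two molecules in turn. The diazo compound contains a chain of three atoms: C7, N8 and N1. C7 is the carbon end of that chain, joined to the carbonyl carbon of the dimethylamide group. N8, in the middle, carries the formal positive charge, and N1, at the outer end, carries the formal negative charge. C7-N8 and N8-N1 are both drawn as double bonds. The nitrile is a short chain too: a methoxy group, a methylene carbon, then C6 and N5. C6 and N5 share a triple bond, and N5 is the terminal atom.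

Now for the changes. Two bonds form, each joining an end of the diazo chain to an end of the nitrile: C7-C6 forms between the two carbons, and N1-N5 forms between the two terminal nitrogens. C7-N8 drops to a single bond. C6-N5 drops to a double bond. N8-N1 is drawn as a double bond on both sides of the arrow. The dimethylamide group and the methoxymethyl group keep all their own bonds.

What is new in the product is a five-membered ring with no formal charges as drawn, in which C7 is a stereocentre bearing its hydrogen and the dimethylamide group, and C6 bears the methoxymethyl group.

Counted from the separated molecules; in this class two molecules meet at the saddle point; all at B3LYP-D3(BJ)/def2-SVP in the gas phase, the geometries and harmonic frequencies too. Zero-point energy is what a molecule's vibrations keep at absolute zero; a barrier takes in its change from starting point to saddle point. The barrier goes from 18.5 kcal/mol in electronic energy to 19.9 kcal/mol with zero-point energy: by +1.4 kcal/mol. In the 47 reactions counted for this class the median correction is +1.4 kcal/mol, four in five from +0.9 kcal/mol to +1.8 kcal/mol. For a further reaction of the class: its electronic barrier plus 1.4 kcal/mol, margin 0.5 kcal/mol: enough in at least four of five counted reactions. 18.5 kcal/mol plus 1.4 kcal/mol makes 19.9 kcal/mol; computed: 19.9 kcal/mol; the gap, 0.0 kcal/mol, lies inside the margin.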